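The forecaster had before it the drawn structures, the list of bonds that change, and the method to be used; it had no number from any calculation. The reactants are `C[CH:9]=[CH2:1]` and `C[CH:3](CN)[CH3:5]`, and the products are `C[CH2:9][CH3:1]` and `C[C:3](CN)=[CH2:5]`. Read off these drawings, the amine gives up two hydrogen atoms from neighbouring carbons: C3-H3 breaks at the carbon that bears the methyl and aminomethyl groups, and C5-H5 breaks at a methyl carbon. On the alkene, C9-H3 forms at the inner carbon and C1-H5 forms at the methylene end. C3-C5 rises to a double bond, and C9-C1 drops to a single bond. The reacting atoms, four carbons and two hydrogens, form a ring of six atoms at the transition state.

From this the forecaster reasoned toward four commitments. It reasoned that the two sides should differ only slightly in energy, because one simple alkene is exchanged for another that carries one substituent more. With so small a driving force the transition state was expected to be central. The forecaster pictured both hydrogens about equally shared between the carbon that gives and the carbon that receives. For H3 the forecaster argued that the bond at C3 is the weaker kind of carbon-hydrogen bond and that the product side should be marginally lower. It therefore expected the stretched C3-H3 to be somewhat shorter than the nascent C9-H3. As to the barrier, the forecaster thought that neither partner has a conjugating group to help. It judged that the aminomethyl group would do hardly anything, and it expected a costly transfer of the kind seen between saturated and unsaturated hydrocarbons.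

Bond orders (Wiberg, IAO basis) and IAO charges are ours, at B3LYP-D3(BJ)/def2-SVP on the geometries of the RGD1 data set. The saddle point and the energies are that set's own: electronic energies at B3LYP-D3/TZVP in the gas phase, each side as the set optimised it, each molecule on its own. The set assigned the saddle point to this reaction with a trained classifier, and it reports no path followed from it at a DFT level.

The geometry of the six-atom ring comes before the energies. For the hydrogen H3, the optimised saddle point has C9-H3 measuring 1.34 Å at the transition state. On this distance, the forecast of 1.43 Å for C9-H3 is 0.09 Å longer than the calculated value and counts as a hit. The same hydrogen is bound on its other side to the amine, where the structure shows C3-H3 measuring 1.41 Å. The forecast of 1.38 Å for C3-H3 is 0.03 Å shorter than the calculated value and counts as a hit. The expected order of the two distances does not hold, however: C3-H3 is longer than C9-H3, not shorter. The second hydrogen, H5, sits between C5 and C1, and the two distances there are given by one comparison with its neighbours each: C5-H5 at the transition state, 1.34 Å, is shorter than C3-H3, 1.41 Å, and C1-H5 at the transition state, 1.41 Å, is longer than C9-H3, 1.34 Å.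

Bond orders describe the same single structure in another currency. Among the carbon-hydrogen contacts the analysis finds C9-H3 with a bond order of 0.50 at the transition state and C3-H3 with a bond order of 0.43, while H5 has C1-H5 with a bond order of 0.44 and C5-H5 with a bond order of 0.51. The two carbon-carbon bonds of the ring appear as C3-C5 with a bond order of 1.30 and C9-C1 with a bond order of 1.33. Expressed as shares of each bond's change between reactant and product, C9-H3 has made 53% of its change in bond order, and C3-H3 has made 54% of its change in bond order. For the other hydrogen, C1-H5 has made 46% of its change in bond order, and C5-H5 has made 47% of its change in bond order. On average the four forming and breaking bonds stand at 50% of their change in bond order. The spread of these shares is condensed into a synchronicity of 0.95 at the transition state. Regarding where the saddle point stands between the two sides, the blind forecast that the transition state would be central holds: the transition state is central.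

What remains is the energy. The two sides are separated by a reaction energy that comes to -1.6 kcal/mol. For the back reaction the data set has a reverse barrier of 49.2 kcal/mol above the separate products. In the forward direction the calculation gives a 47.7 kcal/mol barrier above the separate reactants. Set against this figure, the blind forecast of 56.0 kcal/mol for the barrier lies 8.3 kcal/mol over the calculated value.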